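`Cl/[CH:8]=[CH:5]/[CH:7]=[CH2:6].CC/[CH:9]=[CH:2]/C=O`

Two bonds have to be made in this step, C6-C2 and C8-C9, and none has to be broken outright. The diene `Cl/[CH:8]=[CH:5]/[CH:7]=[CH2:6]` carries chlorine on C8 and ends in the methylene carbon C6. The alkene partner `CC/[CH:9]=[CH:2]/C=O` carries an ethyl group on C9 and the aldehyde group on C2. As the structures are drawn, C6-C7 drops to a single bond, C5-C8 drops to a single bond and C2-C9 drops to a single bond, while C7-C5 rises to a double bond. The product `CC[C@H:9]1[C@@H:8](Cl)[CH:5]=[CH:7][CH2:6][C@@H:2]1C=O` is a cyclohexene in which chlorine, the ethyl group and the aldehyde group stand on three neighbouring ring carbons.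

At the saddle point the reacting atoms form a ring of six atoms; the diene is s-cis there and the approach is exo. The saddle point and the minima on both sides of it were optimised at B3LYP-D3(BJ)/def2-SVP in the gas phase, and every other level discussed below is a single point on those geometries.

What remains open is a matter of numbers. How high is the barrier at the level of the geometries, and how much energy does the ring closure set free there? What do the two other levels give for the same quantities?

On conventions, energies are given in electronic energy at B3LYP-D3(BJ)/def2-SVP in the gas phase, unless something else is named, and a barrier is counted from the separated molecules. The optimising level yields an 11.8 kcal/mol barrier in electronic energy above the separated molecules at B3LYP-D3(BJ)/def2-SVP in the gas phase. For the whole step it returns a reaction energy in electronic energy between the separate, relaxed molecules of the two sides at B3LYP-D3(BJ)/def2-SVP in the gas phase that comes to -41.9 kcal/mol.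

Two sets of single points remain to be considered in turn. Here the calculation finds a 23.5 kcal/mol barrier in electronic energy above the separated molecules at B3LYP/6-31G(d)//B3LYP-D3(BJ)/def2-SVP in the gas phase. Stated as a shift, going from B3LYP-D3(BJ)/def2-SVP to B3LYP/6-31G(d)//B3LYP-D3(BJ)/def2-SVP, in electronic energy in the gas phase, raises the barrier, counted from the separated molecules, by 11.6 kcal/mol. The accompanying result for the two sides is a reaction energy in electronic energy between the separate, relaxed molecules of the two sides at B3LYP/6-31G(d)//B3LYP-D3(BJ)/def2-SVP in the gas phase that comes to -30.4 kcal/mol.

The other single points lead to an 18.3 kcal/mol barrier in electronic energy above the separated molecules at M06-2X/def2-TZVP//B3LYP-D3(BJ)/def2-SVP in the gas phase. The step as a whole has a reaction energy in electronic energy between the separate, relaxed molecules of the two sides at M06-2X/def2-TZVP//B3LYP-D3(BJ)/def2-SVP in the gas phase that comes to -40.4 kcal/mol. Against the level of the geometries, going from B3LYP-D3(BJ)/def2-SVP to M06-2X/def2-TZVP//B3LYP-D3(BJ)/def2-SVP, in electronic energy in the gas phase, raises the barrier, counted from the separated molecules, by 6.5 kcal/mol.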